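Groups first, in `C[Si](C)(C)C[C:9]1=[CH:1][CH2:8][N:3]=[N:5][C@@H:6]1C>>C[Si](C)(C)C/[C:9](=[CH:6]\C)[CH:1]=[CH2:8].[N:5]#[N:3]`: C6, bonded to N5, carries a methyl group and one hydrogen; its ring neighbour C9 carries the trimethylsilylmethyl group through that group's methylene carbon; C8, bonded to N3, is a methylene carbon with two hydrogens; C1 carries one hydrogen and is double-bonded to C9.

The step drawn here, read from left to right, is a retro-Diels-Alder loss of dinitrogen from a 3,6-dihydropyridazine to a diene.

The left side is one molecule, `C[C@H:6]1[N:5]=[N:3][CH2:8][CH:1]=[C:9]1C[Si](C)(C)C`, a six-membered ring with two adjacent nitrogens in it. The right side is two molecules: the diene `[CH2:8]=[CH:1]/[C:9](=[CH:6]/C)C[Si](C)(C)C` and dinitrogen, `[N:5]#[N:3]`. C6-N5 breaks and C8-N3 breaks, and the ring opens as both nitrogens leave it. No pair of atoms unbonded on the left is bonded on the right; what is new lies in the bond multiplicities. C6-C9 rises to a double bond, and C1-C8 rises to a double bond. C9-C1 drops to a single bond. N3-N5, double in the ring, is triple in dinitrogen. The diene chain runs C6, C9, C1, C8, with C6 and C8 as its ends. C6 is a stereocentre on the left; on the right it is an alkene carbon, and the drawing fixes the configuration of the C6-C9 double bond.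

The geometries come from B3LYP-D3(BJ)/def2-SVP and stay the same at both levels; a reaction energy is the difference between the separate, relaxed molecules of the two sides; electronic energies in the gas phase are used throughout. At B3LYP/def2-SVP this step's reaction energy is -35.0 kcal/mol; at B3LYP-D3(BJ)/def2-SVP it is -31.0 kcal/mol: the reaction energy shifts by +4.0 kcal/mol. For this class (345 counted steps), the median shift is +3.9 kcal/mol and eight of ten fall between +3.3 kcal/mol and +5.6 kcal/mol; this step is among those counted and lies inside that span. On a further step of the class, add 3.9 kcal/mol to its reaction energy at B3LYP/def2-SVP to estimate the one at B3LYP-D3(BJ)/def2-SVP, with a margin of 1.7 kcal/mol, that span's farthest reach from its median; that margin is on the change of level alone. On this step: -35.0 kcal/mol plus 3.9 kcal/mol gives -31.1 kcal/mol, against -31.0 kcal/mol at B3LYP-D3(BJ)/def2-SVP; the difference, 0.1 kcal/mol, is inside the margin.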